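`Fc1cccc([N:1]=[N+:4]=[N-:5])c1.C[C:7]([N+](=O)[O-])=[CH2:9]`

Five atoms make up the ring in which the bonds change: N1, N4 and N5 on one partner, C7 and C9 on the other, in the reaction `Fc1cccc([N:1]=[N+:4]=[N-:5])c1.C[C:7]([N+](=O)[O-])=[CH2:9]>>C[C@:7]1([N+](=O)[O-])[N:5]=[N:4][N:1](c2cccc(F)c2)[CH2:9]1`. The step drawn here, read from left to right, is a 1,3-dipolar cycloaddition of an azide to an alkene.

The azide chain runs N1, N4, N5. N1 is the end joined to the benzene ring, which carries a fluorine atom meta to it. N4 is the middle atom, with the formal positive charge, and N5 is the free end, with the formal negative charge. In the alkene, C7 carries a methyl group and the nitro group, and C9 is a methylene end, joined to C7 by the double bond.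

Two bonds form as drawn. N1-C9 is a new bond from the substituted end of the azide to the methylene end, and N5-C7 is a new bond from the free end of the azide to the carbon with the nitro group, so the chain and the two alkene carbons close into a ring of five atoms. In that ring C9-C7 drops to a single bond, and N1-N4 drops to a single bond. N5 and N4 stand in a double bond in the drawn product, and neither bears a formal charge there. C7 has four different neighbours in the product: the methyl group, the nitro group, N5 and C9.

Now the path itself. Unless something else is named, an energy here is an electronic energy at B3LYP-D3(BJ)/def2-SVP in the gas phase, and a barrier is counted from the complex of the two partners. The bond orders are of Wiberg's kind, in the IAO basis. How far apart do N1 and C9 stand, and N5 and C7, at a point near the start of the stretch in which the bonds change? 4% into the stretch of the path in which the bonds change, the electronic energy at B3LYP-D3(BJ)/def2-SVP in the gas phase stands at 9.5 kcal/mol above the complex of the two partners; N1-C9 is 2.44 Å long (bond order 0.08), N5-C7 is 2.67 Å long (0.04).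

The path has a single stage. Where along the stretch does the transition state lie? The transition state comes at 44% of the stretch of the path in which the bonds change.

How high does that transition state stand? At that point the calculation gives a 19.0 kcal/mol barrier in electronic energy above the complex of the two partners at B3LYP-D3(BJ)/def2-SVP in the gas phase. Beside it stands a 22.4 kcal/mol barrier in electronic energy above the complex of the two partners at ωB97M-V/def2-TZVP//B3LYP-D3(BJ)/def2-SVP in the gas phase.

How far have the bond changes come at that saddle point? Judged by how far the bond changes have come at the transition state, 35% on average (under 40% early, over 60% late), the transition state is early; the per cent of the stretch says where it lies on the way, which is another measure.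

What do N1-C9 and N5-C7 look like beyond the saddle point? 51% into the stretch of the path in which the bonds change, the electronic energy at B3LYP-D3(BJ)/def2-SVP in the gas phase stands at 18.5 kcal/mol above the complex of the two partners; N1-C9 is 1.99 Å long (bond order 0.47), N5-C7 is 2.13 Å long (0.39).

At 51% of that stretch the path is not yet at its end: the energy there lies 38.5 kcal/mol above the minimum at the product end of the path. The calculation finds a reaction energy in electronic energy between the minima at the two ends of the path at B3LYP-D3(BJ)/def2-SVP in the gas phase that comes to -20.0 kcal/mol.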